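When `C=CC#[N+][O-]` adds to `CO/C=C/C#N`, which way round does the new ring close, and how high is the barrier for each orientation?

Good question, and the place to begin is the drawings themselves. Look at the alkene, `CO/[CH:6]=[CH:2]/C#N`. Its two double-bonded carbons are C6 and C2. C6 carries the methoxy group through its oxygen, C2 carries the cyano group, and each of them also has one hydrogen. Now look at the other partner, `C=C[C:7]#[N+:5][O-:4]`. Here C7 is triple-bonded to N5, and N5 is bonded to O4. N5 has the formal positive charge, O4 has the formal negative one, and C7 carries a vinyl group.

The two ends of that three-atom unit, C7 and O4, have to find the two alkene carbons, and there are two ways to pair them. We can name each path by what the cyano-bearing carbon bonds to. On the cyano-bearing carbon at oxygen path, C7-C6 forms and O4-C2 forms: `C=C[C:7]#[N+:5][O-:4].CO/[CH:6]=[CH:2]/C#N>>C=C[C:7]1=[N:5][O:4][C@@H:2](C#N)[C@@H:6]1OC`. The product, `C=C[C:7]1=[N:5][O:4][C@@H:2](C#N)[C@@H:6]1OC`, has a ring of five atoms, and the cyano group stands on the carbon next to the ring oxygen. On the cyano-bearing carbon at carbon path, C7-C2 forms and O4-C6 forms: `C=C[C:7]#[N+:5][O-:4].CO/[CH:6]=[CH:2]/C#N>>C=C[C:7]1=[N:5][O:4][C@@H:6](OC)[C@@H:2]1C#N`. Its product, `C=C[C:7]1=[N:5][O:4][C@@H:6](OC)[C@@H:2]1C#N`, also has a ring of five atoms, but now the methoxy group stands on the carbon next to the ring oxygen, and the cyano group stands on the carbon next to C7. In both products the old alkene link C6-C2 drops to a single bond, and the C7-N5 triple bond drops to a double bond.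

What would one expect from the structures alone? One would expect the methoxy oxygen to push electron density onto C2, and C6 should then carry a partial positive charge. The forecaster reasoned that C7 would act as the electrophilic end of its molecule, and that O4 would be the more negative end. The forecaster judged that C7 should therefore pair with C2 and O4 with C6. The forecaster thought that pairing C7 with C6 and O4 with C2 would be a mismatch. The forecaster expected that the cyano-bearing carbon at carbon path would have the lower barrier, and it guessed a size for the gap between the two.

One convention before any figure: energies are given in electronic energy at ωB97M-V/def2-TZVP//B3LYP-D3(BJ)/def2-SVP in the gas phase, unless something else is named, and a barrier is counted from the separated molecules. On the two barriers, the blind forecast that the cyano-bearing carbon at carbon path would have the lower barrier holds: the barrier in electronic energy above the separated molecules at ωB97M-V/def2-TZVP//B3LYP-D3(BJ)/def2-SVP in the gas phase on the cyano-bearing carbon at oxygen path, 19.0 kcal/mol, is higher than that on the cyano-bearing carbon at carbon path, 12.2 kcal/mol. The blind forecast of 3.5 kcal/mol for the gap by which the cyano-bearing carbon at carbon path would lie below the other, both barriers taken in electronic energy above the separated molecules at ωB97M-V/def2-TZVP//B3LYP-D3(BJ)/def2-SVP in the gas phase, came out 3.3 kcal/mol too small. The cyano-bearing carbon at carbon path is favoured over the cyano-bearing carbon at oxygen path, of the paths computed, and the barrier in electronic energy above the separated molecules at ωB97M-V/def2-TZVP//B3LYP-D3(BJ)/def2-SVP in the gas phase of the cyano-bearing carbon at carbon path lies 6.8 kcal/mol below that of the cyano-bearing carbon at oxygen path.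

What do the two saddle points look like? In both transition states the reacting atoms form a ring of five atoms. One scale serves for the two forming bonds in each: the bond orders are of Wiberg's kind, in the IAO basis, at B3LYP-D3(BJ)/def2-SVP. Take them path by path: C7-C6 has covered 41% of the way to its product bond order at the transition state of the cyano-bearing carbon at oxygen path, and O4-C2 has covered 25% of the way to its product bond order. On average the two forming bonds stand at 33% of their change in bond order, and C7-C6 is further along than O4-C2 at the transition state of the cyano-bearing carbon at oxygen path. Now the other orientation: C7-C2 has covered 30% of the way to its product bond order at the transition state of the cyano-bearing carbon at carbon path, and O4-C6 has covered 22% of the way to its product bond order. On average the two forming bonds stand at 26% of their change in bond order.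

Set side by side, the mean share of their change in bond order that the two forming bonds have made at the transition state of the cyano-bearing carbon at carbon path, 26%, is smaller than that at the transition state of the cyano-bearing carbon at oxygen path, 33%. The transition state is early in both paths. One further measure of each saddle point is this: the synchronicity at the transition state of the cyano-bearing carbon at carbon path, 0.83, is larger than that at the transition state of the cyano-bearing carbon at oxygen path, 0.76.

And what of the products on each path? The reaction energy in electronic energy between the separate, relaxed molecules of the two sides at ωB97M-V/def2-TZVP//B3LYP-D3(BJ)/def2-SVP in the gas phase on the cyano-bearing carbon at oxygen path, -37.8 kcal/mol, is higher than that on the cyano-bearing carbon at carbon path, -47.5 kcal/mol. One closing comparison returns to the barriers: the barrier in electronic energy above the separated molecules at B3LYP-D3(BJ)/def2-SVP in the gas phase on the cyano-bearing carbon at oxygen path, 13.5 kcal/mol, is higher than that on the cyano-bearing carbon at carbon path, 8.1 kcal/mol.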